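Let us start with what you can read straight off the drawing. The reactant is `C#[C:9][O:7][N:3]=[CH2:2]`. An ethynyl group ends in the carbon C9, and C9 is bonded to the oxygen O7. O7 is bonded to the nitrogen N3, and N3 carries a double bond to the methylene carbon C2. You have a chain here, with the oxygen as the link between the alkyne carbon and the nitrogen. There is no ring and no formal charge anywhere in this molecule.

Now look at the product, `C#[C:9][N+:3]([O-:7])=[CH2:2]`. What is different? C9 now sits on the nitrogen, while O7 is attached to N3 alone. N3 is drawn with a positive formal charge and O7 with a negative one. The methylene carbon C2 is still drawn with its double bond to N3, and the ethynyl group is carried along unchanged.

Which bonds must change, then? N3-C9 forms. O7-C9 breaks. The ethynyl carbon moves from the oxygen to the neighbouring nitrogen, and O7 stays bonded to N3 throughout. On the way C9 is in contact with both atoms, so C9, O7 and N3 make up a three-membered ring at the transition state, with C2 outside it.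

That leaves you with questions the drawing alone does not answer. Where do the atoms stand at the start of the stretch in which the bonds change, and what is the energy there? Where along that stretch does the transition state lie? How long are the two bonds of C9 at the top? How high is the barrier?

Two conventions are needed for what comes next. On energies: energies are given in electronic energy at B3LYP-D3(BJ)/def2-SVP in the gas phase, unless something else is named, and a barrier is counted from the minimum at the reactant end of the path. On the electronic measures: charges are IAO charges and bond orders are Wiberg bond orders in the IAO basis.

Begin at the reactant end and keep your eye on C9 and its two partners. How close is the nitrogen, and how does the oxygen hold on? The calculation finds that at 1% of the stretch of the path in which the bonds change the electronic energy at B3LYP-D3(BJ)/def2-SVP in the gas phase is 23.5 kcal/mol above the minimum at the reactant end of the path, with N3-C9 at 1.95 Å (bond order 0.05), O7-C9 at 1.33 Å (1.07).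

Now move along the path and watch the same triangle of atoms. What you want to read next are the two distances from C9 at the point where the energy reaches its maximum. Where is that point? In the computed path the transition state lies at 55% of the stretch of the path in which the bonds change. By the progress of the bonds, judged by how far the bond changes have come, the transition state is central. And the triangle itself at the top? There, at 55% of the stretch of the path in which the bonds change the electronic energy at B3LYP-D3(BJ)/def2-SVP in the gas phase is 60.6 kcal/mol above the minimum at the reactant end of the path, with N3-C9 at 1.52 Å (bond order 0.68), O7-C9 at 1.47 Å (0.72).

Do the changes come in separate phases? According to the computed bond orders, along the path the bonds change in one stage.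

What remains is the height of the climb. The path's own top corresponds to a 60.6 kcal/mol barrier in electronic energy above the minimum at the reactant end of the path at B3LYP-D3(BJ)/def2-SVP in the gas phase. A second energy evaluation on the same geometries yields a 61.3 kcal/mol barrier in electronic energy above the minimum at the reactant end of the path at ωB97M-V/def2-TZVP//B3LYP-D3(BJ)/def2-SVP in the gas phase.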